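On seeing `[H]/N=C\C=C` beside `CNNN`, the forecaster thought of a four-centre exchange. It pictured the nitrogen-hydrogen bond of one partner adding across the carbon-carbon single bond of the other.

Which bonds change? The labelled reaction is `[H]/N=[CH:5]\[CH:7]=C.C[NH:9]NN>>[H]/N=[CH:5]\[N:9](C)NN.C=[CH2:7]`. N9-H9 breaks and C5-C7 breaks. N9-C5 forms and H9-C7 forms. The four reacting atoms make a ring of four at the saddle point. The products are `[H]/N=C\N(C)NN` and `C=C`.

How high did the forecaster expect the barrier to be? The forecaster reasoned that cutting a carbon-carbon single bond in a four-membered arrangement would be costly. It thought that the hydrogen would have to move over a ring in which the orbitals could not easily align. The forecaster argued that the conjugation of the reactant would be disturbed before the stabilisation of the new nitrogen-carbon unit could be gained. The barrier was expected to exceed that of an ordinary polar addition.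

Where did the forecaster expect the transition state to lie? The forecaster judged that the two sides would be roughly balanced in energy, and it reasoned that the new bonds would compensate those given up. The transition state should therefore be central, in the forecaster's view. The carbon-carbon bond was expected to be considerably stretched, and the forecaster pictured the new carbon-nitrogen bond as partly made.

What does the geometry of the saddle point look like? The calculation gives lengths of 1.64 Å for H9-C7 and 1.61 Å for N9-C5 and 1.13 Å for N9-H9 and 2.13 Å for C5-C7 at the transition state.

How far has each bond changed there? A word on the quantities is needed: charges are IAO charges and bond orders are Wiberg bond orders in the IAO basis, at B3LYP-D3(BJ)/def2-SVP on the data set's geometries. For the two bonds between heavy atoms the calculation gives a bond order of 0.75 for N9-C5 at the transition state and a bond order of 0.37 for C5-C7. On their shares of change: N9-C5 stands at 66% of its change in bond order, and C5-C7 stands at 66% of its change in bond order. For the two bonds to hydrogen: N9-H9 stands at 35% of its change in bond order, and H9-C7 stands at 25% of its change in bond order. Over the whole ring, the four forming and breaking bonds have made 48% of their change in bond order on average.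

Where does the charge sit in the ring? The calculation puts -0.41 e on C7 and 0.27 e on H9.

What are the energies? On the convention: the level is B3LYP-D3/TZVP in the gas phase and the energies are given in electronic energy, unless something else is named; a barrier is counted from the separate reactants, each as the data set optimised it on its own. The saddle point and the energies, at B3LYP-D3/TZVP, come from the RGD1 data set, which assigned the saddle point to this reaction with a trained classifier and reports no path followed from it at a DFT level; ours, on the data set's geometries, are the bond orders and charges, at B3LYP-D3(BJ)/def2-SVP. The calculation gives a 74.7 kcal/mol barrier in electronic energy at B3LYP-D3/TZVP in the gas phase (above the separate reactants, each as the data set optimised it on its own). Between the two sides it gives a reaction energy of -2.4 kcal/mol in electronic energy at B3LYP-D3/TZVP in the gas phase (between the molecules of the two sides, each as the data set optimised it on its own). For the back reaction it gives a 77.1 kcal/mol reverse barrier in electronic energy at B3LYP-D3/TZVP in the gas phase (above the separate products, each as the data set optimised it on its own).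

What became of the forecast, item by item? On the barrier: the blind forecast of 55.0 kcal/mol for the barrier in electronic energy at B3LYP-D3/TZVP in the gas phase (above the separate reactants, each as the data set optimised it on its own) lies 19.7 kcal/mol under the calculated value. On the position of the transition state: the blind forecast that the transition state would be central holds: this is a central transition state. On the forming bond between nitrogen and carbon: the blind forecast of 1.95 Å for N9-C5 at the transition state is 0.34 Å longer than the calculated value. On the breaking bond between the two carbons: the forecast of 2.10 Å for C5-C7 is 0.03 Å shorter than the calculated value and counts as a hit.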